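`CO[CH:1]=[C:7]=O.CC[C:9](C)=[C:2]=O`

A methoxy group and a hydrogen sit on the terminal carbon C1 of `CO[CH:1]=[C:7]=O`, and an ethyl group and a methyl group sit on the terminal carbon C9 of `CC[C:9](C)=[C:2]=O`. The two molecules are joined in `CO[CH:1]=[C:7]=O.CC[C:9](C)=[C:2]=O>>CC[C@:9]1(C)[C:7](=O)[C@H:1](OC)[C:2]1=O`. As drawn, from left to right, this step is a [2+2] cycloaddition of two ketenes to a cyclobutane-1,3-dione. In methoxyketene, C1 is double-bonded to C7, and C7 is double-bonded to its oxygen. In ethylmethylketene, C9 carries no hydrogen; it is double-bonded to C2, and C2 is double-bonded to the second oxygen. C7 and C2 are therefore the carbonyl carbons of the two ketenes, each bonded to one carbon and one oxygen as drawn. The pairing of atoms is crosswise: the terminal carbon of each ketene meets the carbonyl carbon of the other. C1-C2 forms between the methoxy-bearing carbon and the carbonyl carbon of ethylmethylketene. C7-C9 forms between the carbonyl carbon of methoxyketene and the carbon bearing the ethyl and methyl groups. Two bonds form and none breaks. In the same step, C1-C7 drops to a single bond, and C9-C2 drops to a single bond. The product contains a new four-membered carbon ring, running C1, C2, C9, C7, with its two carbonyl groups at C2 and C7 across the ring from each other. C1 now bears the hydrogen and the methoxy group, and C9 is a quaternary carbon bearing the ethyl and methyl groups. Both are drawn as stereocentres. The geometries come from B3LYP-D3(BJ)/def2-SVP; the barriers, electronic energies in the gas phase, count from the separated molecules. Between B3LYP-D3(BJ)/def2-SVP and B3LYP-D3(BJ)/def2-TZVP this step's barrier moves by +3.4 kcal/mol: from 13.0 kcal/mol to 16.4 kcal/mol. In its class, 99 steps computed alike, the same change comes to +3.0 kcal/mol in the median and to between +1.7 kcal/mol and +4.0 kcal/mol in eight of ten: this step lies inside that span. Add the class's median to a barrier at B3LYP-D3(BJ)/def2-SVP: in eight of ten or more of these steps the sum lay within 1.3 kcal/mol of the barrier at B3LYP-D3(BJ)/def2-TZVP; on a next step of the class allow for as much. This step's own sum, 16.0 kcal/mol, misses its barrier at B3LYP-D3(BJ)/def2-TZVP by 0.4 kcal/mol: within the allowance; with nothing added the two barriers lie 3.4 kcal/mol apart; this step is itself among the 99 steps counted.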